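Start with the drawing: `CC(C)C[C@H](C[N+](=O)[O-])[C:9](=O)[O-:2].Fc1ccc([CH2:4][Br:6])cc1>>CC(C)C[C@H](C[N+](=O)[O-])[C:9](=O)[O:2][CH2:4]c1ccc(F)cc1.[Br-:6]`. O2 belongs to the carboxylate on C9 and carries the negative charge as drawn. C9 is attached to a stereocentre that bears an isobutyl group and a nitromethyl group. C4 is a methylene carbon between Br6 and a ring with fluorine in the para position.

The step is a substitution of halide by a carboxylate. One bond forms, O2-C4, and one breaks, C4-Br6. What do these two bonds look like at the saddle point? How straight is the line through O2, C4 and Br6? And what of C9-O2, the bond from O2 to its own carbon?

On the left of the drawing, the calculation finds C4-Br6 measuring 1.98 Å at the start of the path. The computed saddle point shows O2-C4 at 2.07 Å and C4-Br6 at 2.46 Å in the transition state, with an angle O2-C4-Br6 of 166° at the saddle point. On the right of the drawing, the new bond stands at an O2-C4 distance of 1.45 Å at the path's end.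

Distances alone leave open how much bonding each link carries. Here charges and Wiberg bond orders were taken from GFN2-xTB. The two bonds at C4 come out with a bond order of 0.28 for O2-C4 at the saddle and a bond order of 0.51 for C4-Br6. Next to the new bond, the carboxylate shows a bond order of 1.42 for C9-O2.

Which partner hands charge to the other? The substrate has given up charge at the transition state, and the fluorobenzyl bromide has taken up charge at the saddle point.

That leaves the question of how high the step is. The origin of both geometries and energies is the neural network potential OrbMol v2. Now for the energy: energies are gas-phase free energy (Grimme's treatment of low modes, 298 K, 1 atm), measured from the two partners' complex, unless said otherwise. For this step, the calculation returns a barrier that comes to 13.9 kcal/mol. The path was followed from a single initial conformer. The potential was fitted to ωB97M-V/def2-TZVPD.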